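`COC(=O)C[C:2]1=[CH:7][CH:6]=[CH:9][C@:8]1(C)[CH:3]=O`

The forecaster thought of the aldehyde carbon C3 the moment it saw `COC(=O)C[C:2]1=[CH:7][CH:6]=[CH:9][C@:8]1(C)[CH:3]=O>>COC(=O)C[C:2]1=[C:8](C)[C@@H:9]([CH:3]=O)[CH:6]=[CH:7]1`. What is on that drawing? Both sides hold a ring of five carbons. On the left, C8 carries the methyl group and the formyl carbon C3, C2 carries the side chain with the ester group, and the double bonds stand at C7-C2 and C9-C6. On the right, C3 sits on C9, which keeps one hydrogen, and the double bonds stand at C8-C2 and C6-C7. What must change, then? C3-C8 breaks and C3-C9 forms. C7-C2 and C9-C6 each drop to a single bond, while C8-C2 and C6-C7 each rise to a double bond.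

The step drawn here, read from left to right, is a [1,5]-sigmatropic shift of an acyl group around a cyclopentadiene ring.

Now follow the forecaster's reasoning. The forecaster reasoned that the carbonyl pi system of C3 could interact with the pi density of the ring at the transition state. The forecaster argued that a methyl group could give the bridging carbon no such support. The barrier should therefore sit far below that of an alkyl shift. And the geometry at the saddle point? The forecaster pictured two long partial bonds with C3 roughly midway between C8 and C9. It expected the forming C3-C9 to be the longer of the two and the breaking C3-C8 to be somewhat tighter. The forecaster judged that the transition state would be central. It reasoned that a bridged and symmetric-looking arrangement was what the shift demanded.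

Let us turn to the calculation, and first to its bookkeeping: barriers are counted from the minimum at the reactant end of the path; unless something else is named they are given in electronic energy, in the gas phase, at ωB97M-V/def2-TZVP//B3LYP-D3(BJ)/def2-SVP. How high is the climb? On the geometries optimised at B3LYP-D3(BJ)/def2-SVP, the saddle point's and those of the minima on both sides, the barrier in electronic energy above the minimum at the reactant end of the path in the gas phase comes to 14.6 kcal/mol at B3LYP-D3(BJ)/def2-SVP, 13.4 kcal/mol at B3LYP/6-31G(d), 14.3 kcal/mol at B3LYP-D3(BJ)/def2-TZVP, 11.1 kcal/mol at PBE0-D3(BJ)/def2-TZVP and 15.2 kcal/mol at ωB97M-V/def2-TZVP. The blind forecast of 24.0 kcal/mol for the barrier in electronic energy above the minimum at the reactant end of the path at ωB97M-V/def2-TZVP//B3LYP-D3(BJ)/def2-SVP in the gas phase lies 8.8 kcal/mol over the calculated value. The overall balance of the step comes to a reaction energy of 0.3 kcal/mol in electronic energy between the minima at the two ends of the path at ωB97M-V/def2-TZVP//B3LYP-D3(BJ)/def2-SVP in the gas phase.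

Next, the geometry. You start from C3-C8 measuring 1.55 Å at the reactant end of the path, and the saddle point has C3-C8 measuring 1.86 Å at the transition state. The forecast of 2.08 Å for C3-C8 is 0.22 Å longer than the calculated value. Now take the bond that forms: the optimised structure has C3-C9 measuring 1.84 Å. The forecast of 2.22 Å for C3-C9 is 0.38 Å longer than the calculated value. The path ends with C3-C9 measuring 1.53 Å at the product end of the path.

What about the electrons? One convention again: charges are IAO charges and bond orders are Wiberg bond orders in the IAO basis, at B3LYP-D3(BJ)/def2-SVP. At the saddle point the two bonds in play show a C3-C8 bond order of 0.44 at the transition state and a C3-C9 bond order of 0.48. In the ring you find a C8-C2 bond order of 1.26 and a C9-C6 bond order of 1.30. Two other ring bonds carry a C6-C7 bond order of 1.45 and a C7-C2 bond order of 1.39.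

And the charges? Read each atom beside itself. You have C3 with a charge of 0.26 e at the reactant end of the path, then C3 with a charge of 0.26 e at the transition state. For the atom that C3 leaves, there is C8 with a charge of -0.02 e at the reactant end of the path, then C8 with a charge of 0.01 e at the transition state. For the atom that receives it, there is C9 with a charge of -0.15 e at the reactant end of the path, then C9 with a charge of -0.15 e at the transition state.

How far along is the shift at the saddle point? C3-C8 has covered 53% of the way to its product bond order, and C3-C9 has covered 49% of the way to its product bond order. On average the two forming and breaking bonds stand at 51% of their change in bond order. The calculation adds a synchronicity of 0.96 at the transition state. Along the path C3-C8 and C3-C9 change together, and the path has a single stage.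

That leaves the look of the saddle point. The blind forecast that the transition state would be central holds: the transition state is central.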